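Let me start with what the two paths share. Both begin from one pair of molecules, `C/[N+:2]([O-:3])=[CH:5]/c1cccc(Cl)c1` and `C1[CH:9]=[CH:4]1`. I read the nitrone atom by atom. N2 carries a methyl group and O3, and it is double-bonded to C5. C5 bears one hydrogen and the chlorophenyl group. N2 has a formal positive charge and O3 a formal negative one. The partner is cyclopropene, a three-membered ring. Its double bond runs between C4 and C9, and the third ring atom is a methylene carbon. C4 and C9 each carry one hydrogen.

Now I commit to the bond changes. C5 and O3 are the two ends of the nitrone unit, and C4 and C9 are the two ends of the double bond. Two bonds must form: C5-C9 and O3-C4. C5-N2 drops to a single bond. C9-C4 drops to a single bond. I count the new ring: N2, O3, C4, C9 and C5, five atoms. The methylene carbon takes part in neither new bond. The three-membered ring is still present in the product, and it shares C9-C4 with the new five-membered ring. The formal charges on N2 and O3 are gone from the drawn product.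

Both paths share that list of bonds. The fork lies in the relative stereochemistry alone. The endo path leads to `C[N:2]1[O:3][C@H:4]2C[C@H:9]2[C@@H:5]1c1cccc(Cl)c1`, and the exo path leads to `C[N:2]1[O:3][C@@H:4]2C[C@@H:9]2[C@@H:5]1c1cccc(Cl)c1`. I compare the two drawings and find that the stereo marks at C4 and C9 differ, while C5 carries one mark in both.

I have three open questions. How far has each new bond come at each transition state? How high is each barrier, counted from one common zero? And what, if anything, sets the two transition states apart?

I need a yardstick for progress. The bond orders are of Wiberg's kind, in the IAO basis and the charges are IAO charges, at B3LYP-D3(BJ)/def2-SVP.

I take the endo path now, with its ring of five reacting atoms. Which of the two new bonds has come further there? At the endo transition state, C5-C9 and O3-C4 are about equally far along. Now the exo path, and I ask that question there too. O3-C4 and C5-C9 are about equally far along at the exo transition state. Where on the way from reactants to product do these saddle points stand? In the calculation, the transition state is early in both paths.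

Next come the heights, and both paths start from one zero. Barriers are counted from the separated molecules; unless something else is named they are given in electronic energy, in the gas phase, at ωB97M-V/def2-TZVP//B3LYP-D3(BJ)/def2-SVP. Here are the two barriers from that zero: the barrier in electronic energy above the separated molecules at ωB97M-V/def2-TZVP//B3LYP-D3(BJ)/def2-SVP in the gas phase on the exo path, 8.7 kcal/mol, and that on the endo path, 9.2 kcal/mol, are about the same. I want the gap as a single figure. The barrier in electronic energy above the separated molecules at ωB97M-V/def2-TZVP//B3LYP-D3(BJ)/def2-SVP in the gas phase of the endo path and that of the exo path lie 0.5 kcal/mol apart, which counts as about the same. Can I name a winner? The exo path and the endo path lie too close to name a winner.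

My third question remains, and I go through the saddle points item by item: bond progress, the charges on the four reacting atoms, synchronicity. The two paths are about the same in the mean share of their change in bond order that the two forming bonds have made, the charge on C5, the charge on O3, the charge on C9, the charge on C4 and the synchronicity, all at the transition state.

I turn to the far side of each path, the relaxed product against the separate starting molecules. The endo path comes to a reaction energy on the endo path of -54.8 kcal/mol in electronic energy between the separate, relaxed molecules of the two sides at ωB97M-V/def2-TZVP//B3LYP-D3(BJ)/def2-SVP in the gas phase. The exo path comes to a reaction energy on the exo path of -55.8 kcal/mol in electronic energy between the separate, relaxed molecules of the two sides at ωB97M-V/def2-TZVP//B3LYP-D3(BJ)/def2-SVP in the gas phase.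

One last look, at the barriers from the level that supplied the geometries. The barrier in electronic energy above the separated molecules at B3LYP-D3(BJ)/def2-SVP in the gas phase on the exo path, 4.2 kcal/mol, and that on the endo path, 5.0 kcal/mol, are about the same.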